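The reaction `C1CC1[S-:2].C[S:3][S:5]c1ccc(Br)cc1>>C[S:3][S:2]C1CC1.Brc1ccc([S-:5])cc1` requires one new bond, S2-S3, to form and one existing bond, S3-S5, to break. As drawn, from left to right, this step is a thiol-disulfide exchange, in which a thiolate attacks one sulfur of a disulfide and the other sulfur leaves as a thiolate. This calculation treats one thiolate anion and one disulfide in a continuum model of the solvent, with no explicit solvent molecule and with no thiol or added base. Here partner A is `[S-:2]C1CC1`, which bears S2, and partner B is `C[S:3][S:5]c1ccc(Br)cc1`, which bears S3 and S5.

In partner A, a three-membered carbon ring holds the sulfur atom with the formal negative charge. In partner B, a methyl group and a para-bromophenyl ring stand at the two ends of the neutral sulfur-sulfur unit. S2 bears the only formal charge on the left side of the reaction. S3 holds the methyl group and S5 holds the aryl ring, and on the right side the formal negative charge stands on S5. Three sulfur atoms are involved, so S3 is the atom that changes its sulfur neighbour. What do the two reacting bonds measure at the saddle point, and in what arrangement do the three sulfur atoms stand? How far has each bond changed? Which partner gives electrons, and what does it cost to bend each partner into shape?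

The optimised structure has lengths of 2.72 Å for S2-S3 and 2.32 Å for S3-S5 at the transition state, with an angle S2-S3-S5 of 173° at the transition state. The ends of the path provide the reference lengths, with S3-S5 measuring 2.08 Å at the reactant end of the path and S2-S3 measuring 2.10 Å at the product end of the path. How far has each bond changed? By bond order is meant the Wiberg bond order in the IAO basis, by charge the IAO charge, at B3LYP-D3(BJ)/ma-def2-SVP (with p functions on hydrogen). The saddle point carries a bond order of 0.33 for S2-S3 at the transition state and a bond order of 0.67 for S3-S5. S2-S3 stands at 32% of its change in bond order, and S3-S5 stands at 34% of its change in bond order. Where does this place the saddle point between reactants and products? The saddle point is early, with a synchronicity of 0.97 at the transition state.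

Now the electrons. The reactants carry a charge of -0.85 e on S2 at the reactant end of the path and a charge of 0.05 e on S5. The saddle point holds a charge of -0.56 e on S2 at the transition state and a charge of -0.17 e on S5. On the orbital side, the gap from the HOMO of partner B to the LUMO of partner A at B3LYP-D3(BJ)/ma-def2-SVP (with p functions on hydrogen), 6.9 eV, is larger than the gap from the HOMO of partner A to the LUMO of partner B at B3LYP-D3(BJ)/ma-def2-SVP (with p functions on hydrogen), 3.7 eV.

The remaining questions concern energies. Unless the sentence names something else, read every energy as electronic energy at ωB97M-V/def2-TZVP on geometries from B3LYP-D3(BJ)/ma-def2-SVP (with p functions on hydrogen) in a conductor-like polarizable continuum model of water and every barrier as measured from the separated molecules; the geometries were optimised in that medium too. What does bending each partner cost? In the calculation, the electronic distortion energy of partner B at B3LYP-D3(BJ)/ma-def2-SVP (with p functions on hydrogen) in a conductor-like polarizable continuum model of water, 7.8 kcal/mol, is larger than that of partner A, 0.1 kcal/mol. Set against that cost stands an electronic interaction energy of -10.8 kcal/mol between the two distorted partners at the transition state at B3LYP-D3(BJ)/ma-def2-SVP (with p functions on hydrogen) in a conductor-like polarizable continuum model of water. How high is the barrier? The calculation gives a 4.0 kcal/mol barrier above the separated molecules, in electronic energy at ωB97M-V/def2-TZVP//B3LYP-D3(BJ)/ma-def2-SVP (with p functions on hydrogen) in a conductor-like polarizable continuum model of water. Where does the step end? It closes with a -10.1 kcal/mol reaction energy between the separate, relaxed molecules of the two sides, in electronic energy at ωB97M-V/def2-TZVP//B3LYP-D3(BJ)/ma-def2-SVP (with p functions on hydrogen) in a conductor-like polarizable continuum model of water.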